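How does the step `CO[C:4](=O)[C@@:8]1(C)[CH:6]=[CH:3][C:5](c2cccc(F)c2)=[CH:9]1>>CO[C:4](=O)[C@H:9]1[C:8](C)=[CH:6][CH:3]=[C:5]1c1cccc(F)c1` run along its path, and how high is its barrier?

The answer starts from the drawn reactant, whose ring holds five carbon atoms. C8 is bonded to four carbons: the methyl carbon, the ester carbon C4, and the ring atoms C6 and C9. C9 stands next to C8, bears a hydrogen and is double-bonded to C5. C5 carries the fluorophenyl group and is joined to C3, and C3 is double-bonded to C6, which closes the ring at C8.

In the product, C4 sits on C9, so C9 bears the ester group and a hydrogen, while the methyl group stays on C8 and the fluorophenyl group stays on C5. C4-C9 forms and C4-C8 breaks. The ring bonds are redrawn as well: C8-C6 rises to a double bond, C5-C3 rises to a double bond, C9-C5 drops to a single bond and C3-C6 drops to a single bond.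

As drawn, from left to right, this step is a [1,5]-sigmatropic shift of an acyl group around a cyclopentadiene ring.

The structures leave three things open: where the transition state stands on the path, how high it is, and how the changes at C4 are ordered.

For the path, barriers are counted from the minimum at the reactant end of the path; unless something else is named they are given in electronic energy, in the gas phase, at B3LYP-D3(BJ)/def2-SVP. Charges are IAO charges and bond orders are Wiberg bond orders in the IAO basis.

Begin with C4 and its distances to C8 and C9: in the calculation, at 2% of the stretch of the path in which the bonds change the electronic energy at B3LYP-D3(BJ)/def2-SVP in the gas phase is 9.1 kcal/mol above the minimum at the reactant end of the path, with C4-C9 at 2.21 Å (bond order 0.07), C4-C8 at 1.57 Å (0.86).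

Where does the transition state lie? The transition state lies at 50% of the stretch of the path in which the bonds change. The calculation gives a barrier in electronic energy above the minimum at the reactant end of the path at B3LYP-D3(BJ)/def2-SVP in the gas phase that comes to 26.3 kcal/mol. Beside it stands a barrier in electronic energy above the minimum at the reactant end of the path at ωB97M-V/def2-TZVP//B3LYP-D3(BJ)/def2-SVP in the gas phase that comes to 28.9 kcal/mol.

How far have the bond changes come at the transition state? Judged by how far the bond changes have come at the transition state, 49% on average (under 40% early, over 60% late), the transition state is central; the per cent of the stretch says where it lies on the way, which is another measure.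

Do C4-C8 and C4-C9 change together, or one after the other? Along the path C4-C8 and C4-C9 change together. Along the path the bonds change in one stage.

Turn again to C4-C9 and C4-C8: in the calculation, at 99% of the stretch of the path in which the bonds change the electronic energy at B3LYP-D3(BJ)/def2-SVP in the gas phase is 5.1 kcal/mol above the minimum at the reactant end of the path, with C4-C9 at 1.55 Å (bond order 0.89), C4-C8 at 2.23 Å (0.06). At 99% of that stretch the path is not yet at its end: the energy there lies 11.4 kcal/mol above the minimum at the product end of the path. The calculation gives a -6.3 kcal/mol reaction energy in electronic energy between the minima at the two ends of the path at B3LYP-D3(BJ)/def2-SVP in the gas phase.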